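On seeing the two structures side by side, the forecaster pictured a single cyclic event in which six atoms pass a hydrogen and a carbon from one molecule to the other. Let us put that on the board before we go on. As we draw it, partner A is `OC1[CH2:3][CH:6]1[OH:7]`, which bears C3, C6, O7 and H7, and partner B is `[CH:9]#[C:1]C`, which bears C1 and C9. Reading the drawn structures, H7 sits on O7, O7 sits on C6, and C6 and C3 are neighbours in the three-membered ring. For the product to appear, O7-H7 breaks, C9-H7 forms, C3-C6 breaks and C3-C1 forms. The ring opens, C6 ends up as the aldehyde carbon, and the triple bond of the alkyne is drawn as a double bond in the product.

Now the reasoning behind the forecast. The forecaster reasoned that opening the small ring, making a carbonyl group and turning an alkyne into an alkene should release a great deal of energy. From that it inferred that the transition state should lie before the midpoint of the bond changes. The forecaster argued that alkynes would be reluctant partners for this kind of transfer, and that moving a hydrogen from oxygen to carbon would demand an orderly ring of atoms. It thought that the opening of the ring should nevertheless bring the barrier below that of a comparable process without such a ring. For the hydrogen itself, the forecaster expected the bond to oxygen to be only somewhat stretched, and it expected the new bond to carbon to be still long.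

We turn to the calculation, and we begin with the geometry around the moving hydrogen. On the carbon side, the calculation gives C9-H7 measuring 1.28 Å at the transition state. On this length: the forecast of 1.42 Å for C9-H7 was 0.14 Å too long, which counts as a hit. On the oxygen side of the same hydrogen, we find O7-H7 measuring 1.28 Å. On that length: the forecast of 1.18 Å for O7-H7 was 0.10 Å too short, which counts as a hit.

The carbon skeleton comes next on the board. The calculation places C3-C1 measuring 2.37 Å and C3-C6 measuring 1.75 Å.

Next we ask how high the saddle point stands. A word on conventions: what follows is electronic energy at ωB97M-V/def2-TZVP on geometries from B3LYP-D3(BJ)/def2-SVP in the gas phase wherever nothing else is named, with each barrier counted from the complex of the two partners. With that settled, the calculation gives a barrier of 44.8 kcal/mol in electronic energy above the complex of the two partners at ωB97M-V/def2-TZVP//B3LYP-D3(BJ)/def2-SVP in the gas phase. On the height: the blind forecast of 30.0 kcal/mol for the barrier in electronic energy above the complex of the two partners at ωB97M-V/def2-TZVP//B3LYP-D3(BJ)/def2-SVP in the gas phase was 14.8 kcal/mol too low. For the other end of the path, the calculation gives a reaction energy of -52.9 kcal/mol in electronic energy between the minima at the two ends of the path at ωB97M-V/def2-TZVP//B3LYP-D3(BJ)/def2-SVP in the gas phase.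

What remains is how far the bonds have come at the saddle point. For that we need one definition: by bond order is meant the Wiberg bond order in the IAO basis, by charge the IAO charge, at B3LYP-D3(BJ)/def2-SVP. For the hydrogen transfer, O7-H7 has covered 55% of the way to its product bond order at the transition state, and C9-H7 has covered 53% of the way to its product bond order. For the two carbon-carbon bonds, C3-C6 has covered 34% of the way to its product bond order, and C3-C1 has covered 28% of the way to its product bond order. Over the whole set, on average the four forming and breaking bonds stand at 42% of their change in bond order. On the position of the transition state: the blind forecast that the transition state would be early does not hold: the saddle point is central.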